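`[CH2:7]=[S+:8][O-:6].C[C:2]#[C:9]C`

Notes to self on one saddle point, to reread later. The ring in which the bonds change has five atoms at the saddle point: C7, S8, O6, C9 and C2. Two molecules feed it. One is `[CH2:7]=[S+:8][O-:6]`, with C7 doubly bonded to S8 and O6 attached to S8. The other is `C[C:2]#[C:9]C`, with C2 and C9 triply bonded and a methyl group on each of them. Two bonds form: C7-C2 and O6-C9. C7-S8 drops to a single bond, and C2-C9 drops to a double bond. The product, `C[C:2]1=[C:9](C)[O:6][S:8][CH2:7]1`, is a five-membered ring holding C2, C9, O6, S8 and C7, with a methyl group on each of C2 and C9.

The saddle point and the minima on both sides were optimised at B3LYP-D3(BJ)/def2-SVP. Each of the four other levels here is a single point on those structures. That leaves three things to pin down. How high is the barrier at the level of the geometry? What does each single point give for this one saddle point? And what do all these levels give for the whole step?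

To fix the convention, what follows is electronic energy at B3LYP-D3(BJ)/def2-SVP in the gas phase wherever nothing else is named, with each barrier counted from the separated molecules. The step carries a 13.4 kcal/mol barrier in electronic energy above the separated molecules at B3LYP-D3(BJ)/def2-SVP in the gas phase.

On to the single points, with the structures untouched. The first gives a 19.2 kcal/mol barrier in electronic energy above the separated molecules at B3LYP/6-31G(d)//B3LYP-D3(BJ)/def2-SVP in the gas phase. Next comes a 20.0 kcal/mol barrier in electronic energy above the separated molecules at B3LYP-D3(BJ)/def2-TZVP//B3LYP-D3(BJ)/def2-SVP in the gas phase. The third single point has a 16.5 kcal/mol barrier in electronic energy above the separated molecules at M06-2X/6-31G(d)//B3LYP-D3(BJ)/def2-SVP in the gas phase. The fourth yields a 25.3 kcal/mol barrier in electronic energy above the separated molecules at ωB97X-D/def2-TZVP//B3LYP-D3(BJ)/def2-SVP in the gas phase.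

Now the whole step, from the two separate molecules to the ring of the product. The calculation has a reaction energy in electronic energy between the separate, relaxed molecules of the two sides at B3LYP-D3(BJ)/def2-SVP in the gas phase that comes to -63.1 kcal/mol. The first single point brings a reaction energy in electronic energy between the separate, relaxed molecules of the two sides at B3LYP/6-31G(d)//B3LYP-D3(BJ)/def2-SVP in the gas phase that comes to -56.6 kcal/mol. Next comes a reaction energy in electronic energy between the separate, relaxed molecules of the two sides at B3LYP-D3(BJ)/def2-TZVP//B3LYP-D3(BJ)/def2-SVP in the gas phase that comes to -45.0 kcal/mol. The third single point has a reaction energy in electronic energy between the separate, relaxed molecules of the two sides at M06-2X/6-31G(d)//B3LYP-D3(BJ)/def2-SVP in the gas phase that comes to -67.7 kcal/mol. The fourth yields a reaction energy in electronic energy between the separate, relaxed molecules of the two sides at ωB97X-D/def2-TZVP//B3LYP-D3(BJ)/def2-SVP in the gas phase that comes to -49.0 kcal/mol.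

Back to the saddle point for the last question, with the levels in the same order: how far does each barrier stand from the one at the level of the geometry? For the first single point, going from B3LYP-D3(BJ)/def2-SVP to B3LYP/6-31G(d)//B3LYP-D3(BJ)/def2-SVP, in electronic energy in the gas phase, raises the barrier, counted from the separated molecules, by 5.9 kcal/mol. For the second, going from B3LYP-D3(BJ)/def2-SVP to B3LYP-D3(BJ)/def2-TZVP//B3LYP-D3(BJ)/def2-SVP, in electronic energy in the gas phase, raises the barrier, counted from the separated molecules, by 6.6 kcal/mol. For the third, going from B3LYP-D3(BJ)/def2-SVP to M06-2X/6-31G(d)//B3LYP-D3(BJ)/def2-SVP, in electronic energy in the gas phase, raises the barrier, counted from the separated molecules, by 3.1 kcal/mol. And for the fourth, going from B3LYP-D3(BJ)/def2-SVP to ωB97X-D/def2-TZVP//B3LYP-D3(BJ)/def2-SVP, in electronic energy in the gas phase, raises the barrier, counted from the separated molecules, by 11.9 kcal/mol.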